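I start with the reactant, `[H]/N=[C:4](\N=[C-:7]\C)[N+:1]([CH3:5])(N)N`. What sits around the reacting atoms? N1 carries a formal positive charge and four substituents: the methyl carbon C5, two amino groups, and C4. C4 is the central carbon of an amidine-like unit. It holds an imine nitrogen with one hydrogen, and a second nitrogen that is doubly bonded to C7. C7 carries the formal negative charge and one methyl group. Plus and minus sit in the same molecule, with C4 and one nitrogen between N1 and C7.

Now the product, `[H]/N=[C:4](\N=[C:7](C)[CH3:5])[N:1](N)N`. C7 has two methyl groups and no charge. N1 has three substituents and no charge. So the methyl group has moved. C5-N1 breaks. C5-C7 forms. One bond is made and one is given up, in the same step, and both formal charges vanish. I write it out with labels to be sure: `[H]/N=[C:4](\N=[C-:7]\C)[N+:1](N)(N)[CH3:5]>>[H]/N=[C:4](\N=[C:7](C)[CH3:5])[N:1](N)N`.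

The saddle point and the minima on both sides were optimised at B3LYP-D3(BJ)/def2-SVP. Each other level is a single point on those structures.

My questions are these. How high is the climb for this methyl shift? How much energy is set free? How far does the barrier differ from one level to another?

One convention before any energy: unless something else is named, an energy here is an electronic energy at B3LYP-D3(BJ)/def2-SVP in the gas phase, and a barrier is counted from the minimum at the reactant end of the path.

The barriers are my opening item. With the saddle point and the minima on both sides kept as optimised at B3LYP-D3(BJ)/def2-SVP, the barrier in electronic energy above the minimum at the reactant end of the path in the gas phase comes to 35.7 kcal/mol at B3LYP-D3(BJ)/def2-SVP, 35.4 kcal/mol at B3LYP/def2-SVP and 39.9 kcal/mol at ωB97M-V/def2-TZVP.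

Next, the reaction energies. The geometry's own level yields a -72.8 kcal/mol reaction energy in electronic energy between the minima at the two ends of the path at B3LYP-D3(BJ)/def2-SVP in the gas phase. With the dispersion term left out I read a -74.1 kcal/mol reaction energy in electronic energy between the minima at the two ends of the path at B3LYP/def2-SVP//B3LYP-D3(BJ)/def2-SVP in the gas phase. The third level returns a -72.0 kcal/mol reaction energy in electronic energy between the minima at the two ends of the path at ωB97M-V/def2-TZVP//B3LYP-D3(BJ)/def2-SVP in the gas phase.

Now the shifts, in that order of levels. For the dispersion term: at B3LYP-D3(BJ)/def2-SVP, in electronic energy, the D3(BJ) dispersion term moves the barrier, counted from the minimum at the reactant end of the path, by 0.3 kcal/mol, which counts as about the same. For the third level: in electronic energy in the gas phase, the change from B3LYP-D3(BJ)/def2-SVP to ωB97M-V/def2-TZVP//B3LYP-D3(BJ)/def2-SVP raises the barrier, counted from the minimum at the reactant end of the path, by 4.2 kcal/mol.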